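How does this rearrangement run, bond by bond: `C[C:1]1(C)[N:5]([CH3:2])[CH2:7]1>>C[C:1](C)([N:5]=[CH2:7])[CH3:2]`?

Let us take it slowly. We begin at the reactant end, `C[C:1]1(C)[N:5]([CH3:2])[CH2:7]1`, where all the bonds stand as drawn. N5, C1 and C7 are joined into a ring of three atoms. N5 carries the methyl carbon C2, C1 carries two further methyl groups, and C7 is a methylene carbon. Now read the other side, `C[C:1](C)([N:5]=[CH2:7])[CH3:2]`. The ring is gone. C1 carries three methyl groups, one of them C2, and its fourth neighbour is N5, which is joined to C7 by a double bond.

Lay the two drawings side by side and the changes can be named. C2 leaves N5, so C2-N5 breaks. C2 arrives at C1, so C2-C1 forms. The ring opens between C1 and C7, so C7-C1 breaks. N5-C7 rises to a double bond. That makes four bonds to follow, and the drawings leave open when each one moves and what the whole change costs.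

For what comes next, the level is B3LYP-D3(BJ)/def2-SVP in the gas phase and the energies are given in electronic energy, unless something else is named; a barrier is counted from the minimum at the reactant end of the path. The charges are IAO charges and the bond orders are of Wiberg's kind, in the IAO basis.

Where does the transition state lie? The transition state lies at 26% of the stretch of the path in which the bonds change. At that saddle point the reacting atoms form a ring of four atoms. How far have the forming and breaking bonds come there? The three forming and breaking bonds have made 38% of their change in bond order at the transition state, on average: by that measure (under 40% early, over 60% late) it is early; where it lies on the way, in per cent of the stretch, is another measure.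

Now look at C2 with its two bonds, to C1 and to N5, and at C7-C1: at 25% of the stretch of the path in which the bonds change the electronic energy at B3LYP-D3(BJ)/def2-SVP in the gas phase is 95.2 kcal/mol above the minimum at the reactant end of the path, with C2-C1 at 1.88 Å (bond order 0.52), C7-C1 at 1.49 Å (0.93), C2-N5 at 1.85 Å (0.49). How high is the climb? The calculation finds a barrier in electronic energy above the minimum at the reactant end of the path at B3LYP-D3(BJ)/def2-SVP in the gas phase that comes to 95.2 kcal/mol. Beside that value stands a barrier in electronic energy above the minimum at the reactant end of the path at ωB97M-V/def2-TZVP//B3LYP-D3(BJ)/def2-SVP in the gas phase that comes to 90.5 kcal/mol.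

How do C2-N5 and C2-C1 stand against each other at the transition state? C2-N5 and C2-C1 are about equally far along at the transition state. Does C7-C1 change together with the two bonds at C2, or one after the other? Along the path C2-C1 changes before C7-C1, and along the path C2-N5 changes before C7-C1. The path runs in two stages through a single transition state, with no minimum between them.

At what point of the stretch are C2-C1, C2-N5 and C7-C1 each half changed? C2-C1 is half changed at 24% of the stretch of the path in which the bonds change, C2-N5 is half changed at 24% of that stretch, and C7-C1 is half changed at 79% of that stretch.

Then the bond to watch is C7-C1: at 99% of the stretch of the path in which the bonds change the electronic energy at B3LYP-D3(BJ)/def2-SVP in the gas phase is 54.8 kcal/mol above the minimum at the reactant end of the path, with C2-C1 at 1.51 Å (bond order 1.00), C7-C1 at 2.03 Å (0.17), C2-N5 at 2.35 Å (0.02). At 99% of that stretch the path is not yet at its end: the energy there lies 68.7 kcal/mol above the minimum at the product end of the path. The step has a reaction energy in electronic energy between the minima at the two ends of the path at B3LYP-D3(BJ)/def2-SVP in the gas phase that comes to -13.9 kcal/mol.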